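The forecaster's first thought on seeing `CC(=O)OC(C)N=O` next to `CC1OC1(C)ON=O` was that three changes would have to happen in one motion. Let us draw that out, using the labelled reaction `C[C:1](O[CH:2](C)[N:8]=O)=[O:7]>>C[C:1]1([O:7][N:8]=O)O[CH:2]1C`. In the reactant, C2 carries a methyl group, the nitroso nitrogen N8 and the ester oxygen, and that oxygen leads on to C1, which bears its own methyl group and the carbonyl oxygen O7. In the product, C2, C1 and the ester oxygen make a ring of three atoms, and O7 now carries the nitroso group. So C2-N8 breaks, N8-O7 forms, C2-C1 forms, and C1-O7 drops to a single bond. The reacting atoms C2, C1, O7 and N8 form a ring of four atoms at the transition state.

The forecaster reasoned that redistributing all these electrons at once through such a small cyclic array should be costly. It thought that the ester oxygen and the methyl group on C2 might ease the departure of nitrogen somewhat, but it judged that the products would be poor compensation. In the forecaster's view a small ring and a weak oxygen-nitrogen bond would be bought at the price of the carbonyl pi bond. The forecaster concluded that the barrier should be that of a difficult thermal rearrangement. The forecaster inferred that the saddle point would sit late. From that it expected C2-N8 to be strongly stretched there, and it expected N8-O7 to be fairly close to its final length.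

Now we turn to the optimised structures and begin with geometry. The bond that has to go starts as C2-N8 at 1.51 Å at the reactant end of the path. At the saddle point we find C2-N8 at 2.35 Å at the transition state. On that distance, the forecast of 2.20 Å for C2-N8 is 0.15 Å shorter than the calculated value and counts as a hit. Next we look across the four-membered array to the nitrogen's new partner, where the calculation has N8-O7 at 1.99 Å, on its way to N8-O7 at 1.43 Å at the product end of the path. The blind forecast of 1.80 Å for N8-O7 at the transition state is 0.19 Å shorter than the calculated value. The third contact, the one that closes the small ring, appears as C2-C1 at 1.77 Å, against C2-C1 at 1.47 Å at the product end of the path.

What moves along the reaction coordinate at this point? The saddle point has a single imaginary frequency of 482i cm-1. Within that mode, C2-C1 makes up 70% of the stretching of the three forming and breaking bonds in the imaginary mode, while C2-N8 makes up 4% of the stretching of the three forming and breaking bonds in the imaginary mode.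

Lengths tell us where the atoms are; for how much bonding is there we need a convention, and ours is this: charges are IAO charges and bond orders are Wiberg bond orders in the IAO basis, at B3LYP-D3(BJ)/def2-SVP. With it, the ring-closing contact shows a C2-C1 bond order of 0.50 at the transition state, and the carbonyl shows a C1-O7 bond order of 1.36. For the two bonds to nitrogen we read progress: C2-N8 has made 69% of its change in bond order, and N8-O7 has made 35% of its change in bond order. For the whole set, on average the three forming and breaking bonds stand at 52% of their change in bond order. As to where the saddle point sits along the path, the blind forecast that the transition state would be late does not hold: the saddle point is central.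

We can also ask what the migrating nitrogen carries. It starts as N8 with a charge of 0.08 e at the reactant end of the path and arrives at the saddle point as N8 with a charge of 0.22 e at the transition state.

That leaves the energy, and before we write one on the board we fix our terms: unless something else is named, an energy here is an electronic energy at ωB97M-V/def2-TZVP on geometries from B3LYP-D3(BJ)/def2-SVP in the gas phase, and a barrier is counted from the minimum at the reactant end of the path. The two ends of the path are separated by a reaction energy in electronic energy between the minima at the two ends of the path at ωB97M-V/def2-TZVP//B3LYP-D3(BJ)/def2-SVP in the gas phase that comes to 37.4 kcal/mol. For the climb itself we have a second functional to set beside ours, which yields a 76.2 kcal/mol barrier in electronic energy above the minimum at the reactant end of the path at M06-2X/def2-TZVP//B3LYP-D3(BJ)/def2-SVP in the gas phase. Our reference calculation finds a 75.1 kcal/mol barrier in electronic energy above the minimum at the reactant end of the path at ωB97M-V/def2-TZVP//B3LYP-D3(BJ)/def2-SVP in the gas phase. For this height, the blind forecast of 56.0 kcal/mol for the barrier in electronic energy above the minimum at the reactant end of the path at ωB97M-V/def2-TZVP//B3LYP-D3(BJ)/def2-SVP in the gas phase lies 19.1 kcal/mol under the calculated value.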